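Start with what sits on the reacting atoms in `C/[N+:2]([O-:8])=[CH:7]/C1CC1.C/[CH:6]=[CH:4]/OC(F)(F)F>>C[N:2]1[O:8][C@@H:6](C)[C@H:4](OC(F)(F)F)[C@@H:7]1C1CC1`. C7 carries a cyclopropyl group and one hydrogen, and it is double-bonded to N2, which carries a methyl group and O8. On the other molecule, C6 carries a methyl group and C4 carries a trifluoromethoxy group, with a double bond between those two carbons. As drawn, from left to right, this step is a 1,3-dipolar cycloaddition of a nitrone to an alkene. Two bonds form, C7-C4 and O8-C6. C7-N2 drops to a single bond, C4-C6 drops to a single bond, and the product has a five-membered ring made of N2, O8, C6, C4 and C7.

How high should the climb be? The forecaster reasoned that the oxygen of the trifluoromethoxy group would be a poor donor and that the alkene would be only weakly activated. The forecaster judged that O8 landing on the methyl carbon C6 would be the electronically less favoured sense of addition. The two substituents on the alkene should push the barrier above that of a simple nitrone adding to an unsubstituted terminal alkene. The forecaster reasoned that trading a carbon-carbon pi bond and the nitrone pi system for two new sigma bonds in a ring would be exothermic.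

For numbers on this step, here the level is ωB97M-V/def2-TZVP//B3LYP-D3(BJ)/def2-SVP in the gas phase, energies are told in electronic energy and a barrier is measured from the separated molecules, save where something else is named. The path computed for this step runs through the endo saddle point. Endo and exo go by the alkene's methyl group here, and not by its ether group. The calculation gives a barrier of 19.5 kcal/mol at ωB97M-V/def2-TZVP//B3LYP-D3(BJ)/def2-SVP in the gas phase, in electronic energy, above the separated molecules. The blind forecast of 17.5 kcal/mol for the barrier in electronic energy above the separated molecules at ωB97M-V/def2-TZVP//B3LYP-D3(BJ)/def2-SVP in the gas phase turned out 2.0 kcal/mol too low, which counts as a hit.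

Move the zero and the figure moves with it: the same saddle point also stands at a barrier of 24.5 kcal/mol at ωB97M-V/def2-TZVP//B3LYP-D3(BJ)/def2-SVP in the gas phase, in electronic energy, above the complex of the two partners. Counted from the complex of the two partners the barrier in electronic energy at B3LYP-D3(BJ)/def2-SVP in the gas phase is 8.1 kcal/mol higher than counted from the separated molecules. The depth of the complex is no sharp number here: in a double-zeta basis close partners borrow each other's basis functions, and that lowers both the complex and the transition state by a few kcal/mol against the separated molecules.

Now keep those structures and swap only the method. With the saddle point and the minima on both sides kept as optimised at B3LYP-D3(BJ)/def2-SVP, the barrier in electronic energy above the separated molecules in the gas phase comes to 13.2 kcal/mol at B3LYP-D3(BJ)/def2-SVP, 17.8 kcal/mol at M06-2X/6-311+G(d,p), 14.4 kcal/mol at M06-2X/6-31G(d), 22.6 kcal/mol at ωB97X-D/def2-TZVP and 19.5 kcal/mol at ωB97M-V/def2-TZVP. Taken one at a time, going from B3LYP-D3(BJ)/def2-SVP to M06-2X/6-31G(d)//B3LYP-D3(BJ)/def2-SVP, in electronic energy in the gas phase, raises the barrier, counted from the separated molecules, by 1.2 kcal/mol. Next, going from B3LYP-D3(BJ)/def2-SVP to M06-2X/6-311+G(d,p)//B3LYP-D3(BJ)/def2-SVP, in electronic energy in the gas phase, raises the barrier, counted from the separated molecules, by 4.6 kcal/mol. Finally, going from B3LYP-D3(BJ)/def2-SVP to ωB97X-D/def2-TZVP//B3LYP-D3(BJ)/def2-SVP, in electronic energy in the gas phase, raises the barrier, counted from the separated molecules, by 9.4 kcal/mol.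

Solvent comes last. At B3LYP-D3(BJ)/def2-SVP, in electronic energy, a conductor-like polarizable continuum model of toluene in place of the gas phase raises the barrier, counted from the separated molecules, by 2.0 kcal/mol, and at B3LYP-D3(BJ)/def2-SVP, in electronic energy, the SMD (solvation model based on density) continuum model of toluene in place of the gas phase raises the barrier, counted from the separated molecules, by 2.4 kcal/mol. The second solvent completes the set: at B3LYP-D3(BJ)/def2-SVP, in electronic energy, a conductor-like polarizable continuum model of acetonitrile in place of the gas phase raises the barrier, counted from the separated molecules, by 3.8 kcal/mol, and at B3LYP-D3(BJ)/def2-SVP, in electronic energy, the SMD (solvation model based on density) continuum model of acetonitrile in place of the gas phase raises the barrier, counted from the separated molecules, by 3.2 kcal/mol.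

That leaves where the step leads. The ring closure yields a reaction energy of -35.0 kcal/mol at ωB97M-V/def2-TZVP//B3LYP-D3(BJ)/def2-SVP in the gas phase, in electronic energy, between the separate, relaxed molecules of the two sides. The blind forecast of -28.0 kcal/mol for the reaction energy in electronic energy between the separate, relaxed molecules of the two sides at ωB97M-V/def2-TZVP//B3LYP-D3(BJ)/def2-SVP in the gas phase turned out 7.0 kcal/mol too high. The path shows a reaction energy of -22.4 kcal/mol at ωB97M-V/def2-TZVP//B3LYP-D3(BJ)/def2-SVP in the gas phase, in electronic energy, between the minima at the two ends of the path. It also shows a reaction energy of -16.1 kcal/mol at B3LYP-D3(BJ)/def2-SVP in the gas phase, in electronic energy, between the minima at the two ends of the path.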